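`CS[C:6](=[S:5])[O:3][CH2:8][CH2:4]CC#N`

Which groups sit on or next to the reacting atoms? C6 bears a methylthio group, the thiocarbonyl sulfur S5 and the oxygen O3. O3 is joined to the methylene carbon C8, and C8 to C4, which holds H4 and a cyanomethyl group. The step as drawn is `CS[C:6](=[S:5])[O:3][CH2:8][CH2:4]CC#N>>CS[C:6]([SH:5])=[O:3].N#CC[CH:4]=[CH2:8]`.

As drawn, from left to right, this step is a Chugaev elimination.

Which bonds must change? H4-S5 forms, while H4-C4 and C8-O3 break. C4-C8 rises to a double bond, O3-C6 rises to a double bond, and C6-S5 drops to a single bond. The reacting atoms form a ring of six atoms at the transition state.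

What might one guess from the structures alone? The forecaster reasoned that the cyanomethyl group could not conjugate with the forming double bond. It concluded that the cyano group would change very little. The forecaster reasoned that sulfur would be a good hydrogen acceptor in the ring. It judged that the barrier should sit somewhat below that of the corresponding ester pyrolysis. The forecaster reasoned that the new carbon-oxygen double bond would repay much of the cost of the broken bonds. It expected the step to stay uphill in electronic energy.

How high is the climb? Energies are given in electronic energy at ωB97M-V/def2-TZVP//B3LYP-D3(BJ)/def2-SVP in the gas phase, unless something else is named, and a barrier is counted from the reactant at its lowest located minimum. The calculation arrives at a 46.1 kcal/mol barrier in electronic energy above the reactant at its lowest located minimum at ωB97M-V/def2-TZVP//B3LYP-D3(BJ)/def2-SVP in the gas phase. The blind forecast of 37.0 kcal/mol for the barrier in electronic energy above the reactant at its lowest located minimum at ωB97M-V/def2-TZVP//B3LYP-D3(BJ)/def2-SVP in the gas phase came out 9.1 kcal/mol too low.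

From where else can the count begin? The minimum at the reactant end of the path is a starting point of its own, and from there the climb comes to a 45.7 kcal/mol barrier in electronic energy above the minimum at the reactant end of the path at ωB97M-V/def2-TZVP//B3LYP-D3(BJ)/def2-SVP in the gas phase.

What do other levels make of the same geometries? The barrier in electronic energy above the reactant at its lowest located minimum in the gas phase, always with the saddle point and the minima on both sides as optimised at B3LYP-D3(BJ)/def2-SVP, comes to 41.0 kcal/mol at B3LYP-D3(BJ)/def2-SVP, 41.8 kcal/mol at B3LYP/6-31G(d), 43.4 kcal/mol at PBE0-D3(BJ)/def2-SVP, 44.7 kcal/mol at ωB97X-D/def2-TZVP and 46.1 kcal/mol at ωB97M-V/def2-TZVP. Each of these can be held against the level that produced the geometries. Set against B3LYP-D3(BJ)/def2-SVP, B3LYP/6-31G(d)//B3LYP-D3(BJ)/def2-SVP moves the barrier, counted from the reactant at its lowest located minimum, by 0.8 kcal/mol, which counts as about the same, both in electronic energy in the gas phase. Next, set against B3LYP-D3(BJ)/def2-SVP, PBE0-D3(BJ)/def2-SVP//B3LYP-D3(BJ)/def2-SVP raises the barrier, counted from the reactant at its lowest located minimum, by 2.4 kcal/mol, both in electronic energy in the gas phase. Finally, set against B3LYP-D3(BJ)/def2-SVP, ωB97X-D/def2-TZVP//B3LYP-D3(BJ)/def2-SVP raises the barrier, counted from the reactant at its lowest located minimum, by 3.7 kcal/mol, both in electronic energy in the gas phase.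

Where does the step lead? The path closes with a reaction energy of 9.0 kcal/mol in electronic energy between the minima at the two ends of the path at ωB97M-V/def2-TZVP//B3LYP-D3(BJ)/def2-SVP in the gas phase. It also carries a reaction energy of 9.0 kcal/mol in electronic energy between the minima at the two ends of the path at B3LYP-D3(BJ)/def2-SVP in the gas phase. The calculation adds a reaction energy of 12.6 kcal/mol in electronic energy between the separate, relaxed molecules of the two sides at ωB97M-V/def2-TZVP//B3LYP-D3(BJ)/def2-SVP in the gas phase. The blind forecast of 6.0 kcal/mol for the reaction energy in electronic energy between the separate, relaxed molecules of the two sides at ωB97M-V/def2-TZVP//B3LYP-D3(BJ)/def2-SVP in the gas phase came out 6.6 kcal/mol too low.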